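`CO/[CH:3]=[CH:7]/[CH:2]=[CH2:8].C/[CH:6]=[CH:9]/[N+](=O)[O-]`

Start with the bonds you have to account for. C8-C6 and C3-C9 form. C6-C9, C8-C2 and C7-C3 each drop to a single bond, and C2-C7 rises to a double bond. Nothing breaks outright. Walk round the new ring and you meet C3, C7, C2, C8, C6 and C9, so the product is a six-membered ring. The whole change, for the first of our two cases, is `CO/[CH:3]=[CH:7]/[CH:2]=[CH2:8].C/[CH:6]=[CH:9]/[N+](=O)[O-]>>CO[C@H:3]1[CH:7]=[CH:2][CH2:8][C@H:6](C)[C@H:9]1[N+](=O)[O-]`.

Now, what do we vary? One partner, `C/[CH:6]=[CH:9]/[N+](=O)[O-]`, stays the same throughout, with its nitro group on C9 and its methyl group on C6. The other partner differs in one group on C3: a methoxy group in `[CH2:8]=[CH:2]/[CH:7]=[CH:3]/OC`, a cyano group in `[CH2:8]=[CH:2]/[CH:7]=[CH:3]/C#N`. Where does that group sit relative to the reacting atoms? Directly on one of them, C3, the atom that forms C3-C9.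

That leaves you with open questions. What does the swap do to the barrier? What happens to the bond at C3, and what happens to the one at C8?

Take the barrier. For all the energies from here on, energies are given in electronic energy at ωB97M-V/def2-TZVP//B3LYP-D3(BJ)/def2-SVP in the gas phase, unless something else is named, and a barrier is counted from the separated molecules. In the calculation, from the methoxy member to the cyano member the barrier in electronic energy above the separated molecules at ωB97M-V/def2-TZVP//B3LYP-D3(BJ)/def2-SVP in the gas phase goes up by 5.7 kcal/mol, from 14.4 kcal/mol to 20.1 kcal/mol.

Next, go to the transition state and begin at the atom with the group. How long is C3-C9 there? In the optimised structures, C3-C9 at the transition state of the cyano member, 2.42 Å, is shorter than that bond at the transition state of the methoxy member, 2.63 Å. And how far has that bond come? Bond orders are Wiberg bond orders in the IAO basis, at B3LYP-D3(BJ)/def2-SVP. On that measure, the share of its change in bond order that C3-C9 has made at the transition state of the cyano member, 26%, is larger than that at the transition state of the methoxy member, 16%.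

The same two questions now go to C8-C6. Here, C8-C6 at the transition state of the methoxy member, 2.01 Å, is shorter than that bond at the transition state of the cyano member, 2.07 Å. As for its bond order, the share of its change in bond order that C8-C6 has made at the transition state of the methoxy member, 50%, and that at the transition state of the cyano member, 46%, are about the same.

How do the two new bonds stand against each other inside each member? At the transition state of the methoxy member, C3-C9 is less advanced than C8-C6, and C3-C9 at the transition state of the methoxy member, 2.63 Å, is longer than C8-C6, 2.01 Å. In the cyano structure, C8-C6 at the transition state of the cyano member, 2.07 Å, is shorter than C3-C9, 2.42 Å.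

Where on the path do these structures lie? The transition state is early in both members.

And where does the step end? The reaction energy in electronic energy between the separate, relaxed molecules of the two sides at ωB97M-V/def2-TZVP//B3LYP-D3(BJ)/def2-SVP in the gas phase for the methoxy member, -41.8 kcal/mol, and that for the cyano member, -41.3 kcal/mol, are about the same.

You can also look at the pair of barriers from the method used for the geometries: the barrier in electronic energy above the separated molecules at B3LYP-D3(BJ)/def2-SVP in the gas phase for the cyano member, 12.9 kcal/mol, is higher than that for the methoxy member, 6.4 kcal/mol.

Does the barrier go along with the C3-C9 distance at the transition state?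

In this pair the lower barrier in electronic energy above the separated molecules at ωB97M-V/def2-TZVP//B3LYP-D3(BJ)/def2-SVP in the gas phase goes with the longer C3-C9 distance at the transition state.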